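Read as drawn, the dipole `C/[N+:7]([CH2-:5])=[CH:6]/[C:9](C)=O` carries an acetyl group on C6 and a methyl group on N7, while C5 is an unsubstituted methylene end. Its partner in one reaction is `CO[CH:4]=[CH2:1]`, an alkene with a methoxy group on C4 and only hydrogen on C1. In the other reaction the partner is `C[CH:4]=[CH2:1]`, with a methyl group on C4. The methoxy member is drawn in full as `C/[N+:7]([CH2-:5])=[CH:6]/[C:9](C)=O.CO[CH:4]=[CH2:1]>>CO[C@H:4]1[C@@H:6]([C:9](C)=O)[N:7](C)[CH2:5][CH2:1]1`. The bonds C6-C4 and C5-C1 form, and the methyl member forms the same two. The product `CO[C@@H:4]1[CH2:1][CH2:5][N:7](C)[C@@H:6]1[C:9](C)=O` contains a five-membered ring, and its methyl counterpart `C[C:9](=O)[C@@H:6]1[C@H:4](C)[CH2:1][CH2:5][N:7]1C` does too. The varied group sits directly on C4, an atom that takes a new bond; the acetyl group stands on C6, its partner in that bond.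

From these structures the forecaster reasoned that the acetyl group would make the dipole moderately electron-poor. It reasoned that such a dipole would profit most from an electron-rich partner. A methoxy group should raise the occupied frontier orbital of the alkene through its oxygen lone pair, whereas a methyl group should do so only weakly. The forecaster expected C5-C1 to be further advanced than C6-C4, with partial positive character building on C4. Such character should be stabilised by a methoxy group far better than by a methyl group. The forecaster concluded that the methoxy member would have the lower barrier, and it judged that the gap would be more than marginal.

Unless something else is named, an energy here is an electronic energy at ωB97M-V/def2-TZVP on geometries from B3LYP-D3(BJ)/def2-SVP in the gas phase and a barrier is counted from the separated molecules. The blind forecast that the methoxy member would have the lower barrier does not hold: the barrier in electronic energy above the separated molecules at ωB97M-V/def2-TZVP//B3LYP-D3(BJ)/def2-SVP in the gas phase for the methoxy member, 7.2 kcal/mol, is higher than that for the methyl member, 6.0 kcal/mol. On the size of the gap, the blind forecast of 2.5 kcal/mol for the gap by which the methoxy member would lie below the other, both barriers taken in electronic energy above the separated molecules at ωB97M-V/def2-TZVP//B3LYP-D3(BJ)/def2-SVP in the gas phase, came out 3.7 kcal/mol too large. In the calculation, the barrier in electronic energy above the separated molecules at ωB97M-V/def2-TZVP//B3LYP-D3(BJ)/def2-SVP in the gas phase of the methoxy member lies 1.2 kcal/mol above that of the methyl member.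

For the transition states, the bond orders are of Wiberg's kind, in the IAO basis, at B3LYP-D3(BJ)/def2-SVP. The transition state is early in both members. The change was made on C4, and the bond that C4 itself forms is C6-C4. The two members are about the same in the mean share of their change in bond order that the two forming bonds have made and the share of its change in bond order that C6-C4 has made, all at the transition state. The remaining new bond is C5-C1, which joins the methylene end of the dipole to the unsubstituted end of the alkene. The share of its change in bond order that C5-C1 has made at the transition state of the methyl member, 40%, is smaller than that at the transition state of the methoxy member, 46%. Within a single member the two new bonds can also be set against each other. At the transition state of the methyl member, C6-C4 is less advanced than C5-C1, and C5-C1 is further along than C6-C4 at the transition state of the methoxy member. Evenness between the two bonds has its own measure: the synchronicity at the transition state of the methyl member, 0.67, is larger than that at the transition state of the methoxy member, 0.56.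

Where the step ends is the next thing to read: the reaction energy in electronic energy between the separate, relaxed molecules of the two sides at ωB97M-V/def2-TZVP//B3LYP-D3(BJ)/def2-SVP in the gas phase for the methyl member, -56.1 kcal/mol, is lower than that for the methoxy member, -53.4 kcal/mol. One pair of barriers remains: the barrier in electronic energy above the separated molecules at B3LYP-D3(BJ)/def2-SVP in the gas phase for the methyl member, 0.9 kcal/mol, and that for the methoxy member, 1.2 kcal/mol, are about the same.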